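Take the reactant end of the path, the left side of this scheme: `C[O-:1].C[C@@H]1[CH2:4][O:5]1>>C[C@H]([CH2:4][O:1]C)[O-:5]`. As drawn, from left to right, this step is a ring opening of an epoxide by an anionic nucleophile.

As a synthetic chemist I read the drawing atom by atom. On the left the small anion has its negative charge on O1, and O1 is bonded to one methyl carbon. Its partner is a three-membered ring made of O5, the methylene carbon C4 and a second ring carbon that bears a methyl group and a hydrogen. That second carbon has no label. O5 is bonded to it on both sides of the scheme, and the methyl group and hydrogen stay on it too. On the right the ring is gone. O1 now links its methyl carbon to C4, C4 is a plain methylene carbon in an open chain, and the negative charge stands on O5. O1 has become the neutral oxygen of an ether. Counting formal charges, the total is minus one on both sides. Each side of the scheme has the same atoms: nothing is lost and nothing is added. Of the two carbon-oxygen bonds in the ring, the one that breaks is C4-O5. The changes come to this: O1-C4 forms and C4-O5 breaks. Nothing else in the scheme changes its connections.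

For the energies, barriers are counted from the complex of the two partners; unless something else is named they are given in electronic energy, in a conductor-like polarizable continuum model of methanol, at B3LYP-D3(BJ)/ma-def2-SVP (with p functions on hydrogen); the geometries were optimised in that medium too. For the bonds, bond orders are Wiberg bond orders in the IAO basis.

Take O1 and C4, and the ring bond C4-O5. In the calculation, at 3% of the stretch of the path in which the bonds change the electronic energy at B3LYP-D3(BJ)/ma-def2-SVP (with p functions on hydrogen) in a conductor-like polarizable continuum model of methanol is 5.0 kcal/mol above the complex of the two partners, with O1-C4 at 2.53 Å (bond order 0.05), C4-O5 at 1.46 Å (0.88).

Where does the transition state lie? The transition state comes at 40% of the stretch of the path in which the bonds change.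

How high does it stand? The calculation gives a 12.2 kcal/mol barrier in electronic energy above the complex of the two partners at B3LYP-D3(BJ)/ma-def2-SVP (with p functions on hydrogen) in a conductor-like polarizable continuum model of methanol. Beside that stands a 13.1 kcal/mol barrier in electronic energy above the complex of the two partners at ωB97M-V/def2-TZVP//B3LYP-D3(BJ)/ma-def2-SVP (with p functions on hydrogen) in a conductor-like polarizable continuum model of methanol.

How far have the bond changes come at that point? Judged by how far the bond changes have come at the transition state, 33% on average (under 40% early, over 60% late), the transition state is early; the per cent of the stretch says where it lies on the way, which is another measure. The path has a single stage.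

Now turn to the other side of the transition state, and to O1-C4 and C4-O5 once more. At 98% of the stretch of the path in which the bonds change the electronic energy at B3LYP-D3(BJ)/ma-def2-SVP (with p functions on hydrogen) in a conductor-like polarizable continuum model of methanol is 18.2 kcal/mol below the complex of the two partners, with O1-C4 at 1.56 Å (bond order 0.86), C4-O5 at 2.26 Å (0.10). Note that the point at 98% of that stretch is not the path's end: its energy stands 7.9 kcal/mol above the minimum at the product end of the path. The step comes with a reaction energy of -26.1 kcal/mol in electronic energy between the minima at the two ends of the path at B3LYP-D3(BJ)/ma-def2-SVP (with p functions on hydrogen) in a conductor-like polarizable continuum model of methanol.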